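The groups on and next to the reacting atoms can be read from the reaction as drawn: `O=[C:5]=[CH:3]F.N#Cc1cccc([CH:1]=[O:9])c1>>N#Cc1cccc([C@@H:1]2[C@@H:3](F)[C:5](=O)[O:9]2)c1`. As drawn, from left to right, this step is a [2+2] cycloaddition of a ketene with a carbonyl compound to a beta-lactone.

What does the ketene bring to the step? Its central carbon, C5, carries two double bonds, one to the carbonyl oxygen and one to C3. C3 bears a fluorine and a hydrogen, and it has no other substituent. The oxygen on C5 gains no new bond in the step.

What does the aldehyde bring? C1 bears one hydrogen, is double-bonded to O9 and is joined to a benzene ring. That ring carries a cyano group meta to C1. As drawn, neither the ring nor the cyano group has a bond that changes.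

Which bonds change? Two bonds form: C3-C1 joins the fluorine-bearing carbon of the ketene to the aldehyde carbon, and C5-O9 joins the central carbon of the ketene to the aldehyde oxygen. C3-C5 drops to a single bond, and C1-O9 drops to a single bond. No bond breaks in the step as drawn, and both molecules keep all their atoms.

What is new in the product? C1, C3, C5 and O9 now stand in a four-membered ring, closed by the two new bonds. C5 bears the exocyclic carbonyl oxygen, C3 bears the fluorine and a hydrogen, and C1 bears the aryl group and a hydrogen. C1 and C3 are stereocentres, each drawn with a defined configuration.

On geometries from B3LYP-D3(BJ)/def2-SVP throughout: electronic energies in the gas phase, with barriers from the separated molecules. The barrier of this step: 10.4 kcal/mol at B3LYP/def2-SVP; 6.3 kcal/mol at B3LYP-D3(BJ)/def2-SVP; the move, -4.1 kcal/mol. Among the 357 steps of its class computed alike the median move is -5.8 kcal/mol; between -7.6 kcal/mol and -4.4 kcal/mol lie eight of ten: this step lies over the upper end of that span. What to allow for on a next step of this class computed alike: 1.8 kcal/mol around the barrier at B3LYP/def2-SVP with the class's median added, as in eight of ten or more of these steps. On this step itself 10.4 kcal/mol with the median added gives 4.6 kcal/mol, 1.7 kcal/mol from the 6.3 kcal/mol at B3LYP-D3(BJ)/def2-SVP: within that allowance.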